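The step as drawn is `C[CH:4]=O.CN(C)[CH:3]=[CH2:9]>>CN(C)[CH2:3][CH2:9][C:4](C)=O`. A class here gathers steps in which the same bonds change; in this step a carbon-carbon bond forms, a carbon-hydrogen bond forms, a carbon-hydrogen bond breaks and a carbon-carbon double bond becomes a single bond; its fellow members are steps that start from two molecules, from a public data set, recomputed here. In the steps of one class the same bonds change and the same ones share an atom; the members have at most 10 non-hydrogen atoms.

C9-C4 and C3-H4 have to be made, C4-H4 has to be broken, and C3-C9 drops to a single bond. One molecule, `C[CH:4]=O`, is acetaldehyde: C4 is the aldehyde carbon and carries the oxygen, a methyl group and H4. The other, `CN(C)[CH:3]=[CH2:9]`, is an enamine, with C3 and C9 as the two carbons of its double bond. C3 carries the dimethylamino group through its nitrogen, plus one hydrogen of its own. C9 is a methylene end, bonded only to C3 and its two hydrogens. The reacting atoms form a ring of four atoms at the saddle point. The product `CN(C)[CH2:3][CH2:9][C:4](C)=O` is a ketone: C4 bears the oxygen, the methyl group and C9 in place of H4, C3 bears the former H4 as its second hydrogen beside the nitrogen and C9, and C9 links C3 and C4.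

Both barriers are electronic energies in the gas phase, counted from the separated molecules, on geometries from B3LYP-D3(BJ)/def2-SVP. 40.7 kcal/mol at B3LYP/def2-SVP, 35.4 kcal/mol at B3LYP-D3(BJ)/def2-SVP: this step's barrier moves by -5.3 kcal/mol between the two. Among the 86 steps of its class computed alike the median move is -5.7 kcal/mol; between -7.4 kcal/mol and -4.2 kcal/mol lie eight of ten: this step lies inside that span. For a next step computed alike expect the barrier at B3LYP-D3(BJ)/def2-SVP within 1.7 kcal/mol of its barrier at B3LYP/def2-SVP plus the class's median: the sum lay that near in eight of ten or more of the steps counted. With nothing added this step's barriers at B3LYP/def2-SVP and at B3LYP-D3(BJ)/def2-SVP lie 5.3 kcal/mol apart; once the median is added the distance is 0.4 kcal/mol (the sum: 35.0 kcal/mol): within the allowance. This step is one of the 86 steps counted.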